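`[CH:6]#[N+:2][CH2-:9].COc1cccc([C:8]#[CH:7])c1>>COc1cccc([C:8]2=[CH:7][CH:6]=[N:2][CH2:9]2)c1`

`[CH:6]#[N+:2][CH2-:9].COC(OC)[C:8]#[CH:7]>>COC(OC)[C:8]1=[CH:7][CH:6]=[N:2][CH2:9]1`

Taken from left to right as drawn, the one reaction is a 1,3-dipolar cycloaddition of a nitrile ylide to an alkyne and so is the other.

The partner that stays the same in both reactions is the nitrile ylide, in which C6 is triple-bonded to N2 and N2 is bonded to the methylene end C9, with formal charges on N2 and C9. Beside it stands a terminal alkyne, C7 bearing hydrogen and C8 the varied group. Each right-hand side is one uncharged molecule with a five-membered ring. C6-C7 forms and C9-C8 forms, the two new bonds of that ring, in the 3-methoxyphenyl member and the dimethoxymethyl member alike. The triple bond C7-C8 is a double bond on the right-hand side, as is the carbon-nitrogen triple bond of the ylide.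

The one group changed is the one on C8. In the 3-methoxyphenyl member an aryl ring is attached there through a ring carbon, its methoxy group further off, meta to that carbon. In the dimethoxymethyl member a carbon bearing two methoxy groups is attached there. On the left-hand side the group sits on an alkyne carbon, on the right-hand side on a ring carbon bonded to C7 and C9, and in each case directly on an atom whose bonds change.

Both reaction energies are defined alike: the difference between the separate, relaxed molecules of the two sides, with the left-hand side subtracted; reactants and products keep the structures optimised at B3LYP-D3(BJ)/def2-SVP, where their harmonic frequencies are computed as well; lower means more negative or less positive, and a lower member is named only where the two differ by more than 1.0 kcal/mol; what is compared throughout is the reaction energy at B3LYP-D3(BJ)/def2-SVP in the gas phase; free energy is meant at 298.15 K, with each molecule as an ideal gas at 1 atm; where two molecules become one, the free motion of two is traded for vibration in one, and the entropy so lost puts the reaction energy in free energy above the electronic one. The reaction energies in electronic energy are -93.6 kcal/mol (the 3-methoxyphenyl member) and -96.6 kcal/mol (the dimethoxymethyl member); the two differ by 3.0 kcal/mol, with the dimethoxymethyl member the lower. The 3-methoxyphenyl member has a reaction energy of -74.7 kcal/mol in free energy, the dimethoxymethyl member one of -77.5 kcal/mol, so that the dimethoxymethyl member lies 2.8 kcal/mol lower. Run the dimethoxymethyl member's reaction forwards and the 3-methoxyphenyl member's backwards, on paper: the energy of that exchange is the dimethoxymethyl member's reaction energy less the 3-methoxyphenyl member's. On going from electronic energy to free energy the reaction energy of the 3-methoxyphenyl member shifts by +18.9 kcal/mol, the one of the dimethoxymethyl member by +19.1 kcal/mol: the difference goes from -3.0 kcal/mol to -2.8 kcal/mol, a change of 0.2 kcal/mol. The count for this class covers 175 pairs built from 187 reactions: the median sizes are 19.3 kcal/mol for the shift of a reaction energy and 0.4 kcal/mol for the change of a difference; in eight pairs out of ten the change stays at 0.8 kcal/mol or less; 99 pairs can be ranked in electronic energy, and in free energy the ranking is unchanged in 82, reversed in none and lost, as too close, in 17; this pair was itself counted. For a pair of the class that was not counted, the difference in electronic energy serves as the estimate in free energy, to within 0.8 kcal/mol eight times out of ten; of the 99 ranked pairs the ranking survives in 82; for a single reaction energy the median shift is 19.3 kcal/mol, two times the difference's 0.4 kcal/mol or more; the 0.8 kcal/mol reflects how the differences scatter, not how accurate the harmonic treatment is. This pair: a change of 0.2 kcal/mol in the difference, within the 0.8 kcal/mol that covers eight pairs in ten; the dimethoxymethyl member stays the lower member, in electronic energy and in free energy.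

How often such an estimate holds was counted on some computed cases of the class; for further cases it may hold less often.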